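The forecaster reasoned that the step is a shift of one hydrogen between two neighbouring ring carbons. In `O=Cc1n[cH:1][cH:8]o1` the atom H8 is bonded to C8, the ring carbon next to the ring oxygen. C1 is the ring carbon next to the ring nitrogen, and a formyl group stands on the carbon between nitrogen and oxygen. In `O=CC1=N[CH2:1][C-:8]=[O+]1` the former H8 is bonded to C1, which now carries two hydrogens, and C8 carries none; C8 is drawn with a negative formal charge and the ring oxygen with a positive one. Two bonds must change: C8-H8 breaks and C1-H8 forms. H8, C1 and C8 make up the ring of three reacting atoms at the saddle point.

The forecaster argued that the five-membered ring would give up its cyclic conjugation in this step. It reasoned that C8 would be left as a divalent carbon, and that the lone pair of the neighbouring oxygen would steady it only in part. The forecaster judged that the formyl group could do nothing directly for C8. The product was therefore expected to lie high above the reactant. From this the forecaster inferred that the transition state should look like the product, with H8 bridging the two carbons and standing closer to C1 than to C8. The forming bond was expected to be fairly short and the breaking bond clearly stretched. The barrier should, in the forecaster's view, be the cost of reaching the product plus a small hurdle for the migration back.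

Now the geometry of the calculation. The starting point has a C8-H8 distance of 1.09 Å at the reactant end of the path, and the path ends with a C1-H8 distance of 1.11 Å at the product end of the path. At the saddle point the calculation gives lengths of 1.27 Å for C1-H8 and 1.38 Å for C8-H8 at the transition state. For what happens inside the bonds a convention is needed: by bond order is meant the Wiberg bond order in the IAO basis, by charge the IAO charge, at B3LYP-D3(BJ)/def2-SVP. The calculation gives C1-H8 with a bond order of 0.51 at the transition state and C8-H8 with a bond order of 0.38. Between the two carbons it finds C1-C8 with a bond order of 1.28. As a measure of progress, on average the two forming and breaking bonds stand at 59% of their change in bond order. On the course of the path, the path has a single stage.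

The energies need their convention as well: energies are given in electronic energy at M06-2X/def2-TZVP//B3LYP-D3(BJ)/def2-SVP in the gas phase, unless something else is named, and a barrier is counted from the minimum at the reactant end of the path. The calculation gives a 71.8 kcal/mol barrier in electronic energy above the minimum at the reactant end of the path at M06-2X/def2-TZVP//B3LYP-D3(BJ)/def2-SVP in the gas phase. For the whole step it gives a reaction energy of 60.2 kcal/mol in electronic energy between the minima at the two ends of the path at M06-2X/def2-TZVP//B3LYP-D3(BJ)/def2-SVP in the gas phase.

The guesses can be taken in turn. On the forming bond, the blind forecast of 1.25 Å for C1-H8 at the transition state came out 0.02 Å too short, which counts as a hit. On the breaking bond, the forecast of 1.40 Å for C8-H8 came out 0.02 Å too long, which counts as a hit. On the place of the saddle point along the path, the blind forecast that the transition state would be late does not hold: the saddle point is central. On the height of the climb, the blind forecast of 78.0 kcal/mol for the barrier in electronic energy above the minimum at the reactant end of the path at M06-2X/def2-TZVP//B3LYP-D3(BJ)/def2-SVP in the gas phase came out 6.2 kcal/mol too high.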